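`COc1ccccc1[C:2]#[N+:6][CH-:9][C:7](C)=[CH2:1]`

Which bonds have to be made and broken here, and where does C2-C1 stand among them? Take the reaction as drawn: `COc1ccccc1[C:2]#[N+:6][CH-:9][C:7](C)=[CH2:1]>>COc1ccccc1[C:2]1=[N:6][CH:9]=[C:7](C)[CH2:1]1`. The step drawn here, read from left to right, is a 1,5-electrocyclisation of a C-vinyl nitrile ylide.

What is the reactant? It is an open chain of five atoms: C2, N6, C9, C7 and C1. C2 carries a benzene ring with a methoxy group ortho to the point of attachment, and it is triple-bonded to N6, which bears the formal positive charge. C9 bears one hydrogen and the formal negative charge, and it is bound to N6 and C7. C7 carries a methyl group and is double-bonded to C1, a terminal methylene carbon. Which bond is made? C2-C1 forms between the two ends of the chain, and no bond breaks outright. C9-C7 rises to a double bond. C7-C1 drops to a single bond. C2-N6 goes from triple to double. And the product? It is a five-membered ring with no formal charges, in which C1 is now a saturated ring carbon.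

Both barriers count from the reactant at its lowest located minimum, at B3LYP-D3(BJ)/def2-SVP in the gas phase, with geometries and harmonic frequencies of that level; in this class one molecule passes through the saddle point. To the electronic barrier is added the change in zero-point energy, the energy that a molecule's vibrations keep even at absolute zero. A correction of -0.5 kcal/mol leads from this step's barrier of 15.0 kcal/mol in electronic energy to 14.5 kcal/mol with zero-point energy. In the 73 steps counted for this class the median correction is -0.5 kcal/mol, four in five from -0.6 kcal/mol to -0.3 kcal/mol; this step's correction lies inside that range. To estimate a further step of this class, take 0.5 kcal/mol off its electronic barrier and expect to be within 0.2 kcal/mol, as for at least four in five counted steps. Here: 15.0 kcal/mol less 0.5 kcal/mol leaves 14.5 kcal/mol, against 14.5 kcal/mol computed: 0.0 kcal/mol apart, inside the margin.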